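`[CoH:6]<-1(<-[C-:1]#[O+])(<-[C-]#[O+])(<-[P:2](c2ccccc2)(c2ccccc2)c2ccccc2)<-[CH:3](Cn2c(=O)n(C)c(=O)c3c2[nH]cn3)=[CH2:4]1`

Around the cobalt atom Co6 stand a hydride, H6, and a side-on alkene, C3-C4, whose C3 carries a methylene tied to a ring nitrogen of a methylxanthine, and the drawing runs from this alkene hydride complex to the cobalt alkyl: `[CoH:6]<-1(<-[C-:1]#[O+])(<-[C-]#[O+])(<-[P:2](c2ccccc2)(c2ccccc2)c2ccccc2)<-[CH:3](Cn2c(=O)n(C)c(=O)c3c2[nH]cn3)=[CH2:4]1>>[Co:6]([CH2:4][CH2:3]Cn1c(n(c(c2nc[nH]c12)=O)C)=O)(<-[P:2](c1ccccc1)(c1ccccc1)c1ccccc1)(<-[C-]#[O+])<-[C-:1]#[O+]`. The ligands on Co6 at the start include triphenylphosphine and two carbon monoxide ligands. What happens here is an insertion of an alkene into a cobalt-hydrogen bond that gives the linear alkyl. C3-H6 forms while Co6-H6 and Co6-C3 turn into an agostic contact. Though it is not drawn, at the end H6 and C3 are still held by Co6, an agostic contact. The origin of the energies and coordinates is a neural network potential named OrbMol v2; OrbMol v2 aims to copy ωB97M-V/def2-TZVPD, and a small network taught at this level on like steps corrected energies and geometries alike. The alkene starts lined up with the bond from Co6 to H6. On Co6, P2 starts opposite H6, and at the end it still stands opposite H6. All three points were computed with paired spins, as a singlet.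

The forecaster had the structures, the type of step, the method and a remark on the start, and no number. The forecaster counted a full valence shell on the metal at the start and an unsaturated alkyl at the end, and it reasoned that the new carbon-hydrogen bond and the firmer hold on C4 only partly repaid the loss of the side-on alkene. It judged the cobalt-hydrogen bond weak and the reorganisation required slight, and it expected a small barrier for that pair of reasons. It reasoned that the carbon monoxide ligands drew electron density from the metal and made the alkene more electrophilic, while the phosphine pushed on the hydride and loosened Co6-H6, both effects in favour of migration. It then added a little to the barrier of a simple terminal alkene, judging that C3 had to accept the hydrogen while carrying the bulky heterocycle on its methylene. The forecaster expected a moderately downhill step, with a carbon-hydrogen bond and a cobalt-carbon sigma bond taking the place of the metal hydride and the held alkene, and with the vacant site partly filled by an agostic contact from the new methylene, or by a carbonyl oxygen or ring nitrogen of the heterocycle if the chain folded back. It pictured a fairly early to central saddle point of agostic-like character, with Co6-H6 stretched only modestly and C3-H6 still long.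

The zero is the first minimum, in gas-phase electronic energy. The step opens with a climb of 2.1 kcal/mol to the saddle point. One starting conformer underlies the barrier. For the barrier the forecast stood at 8.0 kcal/mol, 5.9 kcal/mol too high. The same saddle point gives 5.2 kcal/mol for the reverse step. The end lies 3.1 kcal/mol below the start. The guess for the end minus the start, -8.0 kcal/mol, proved 4.9 kcal/mol too low. In one direction, forward or back, the barrier is near the error of the method. The electronic energies include no zero-point energy, and a hydrogen moves in this step.

The bonds at the moving hydrogen come next. C3-H6 is 1.65 Å at the saddle point and 1.21 Å in the product form. On C3-H6 in the transition structure the forecaster offered 1.70 Å, which is 0.05 Å too long. Co6-H6 is 1.47 Å in the reactant form, 1.49 Å in the transition state and 1.66 Å in the product form. The guess of 1.55 Å for Co6-H6 at the transition state turned out 0.06 Å too long. The carbons of the former alkene follow. Co6-C3 passes from 2.20 Å in the reactant form to 2.13 Å in the transition state and to 2.15 Å in the product form. Co6-C4 passes from 2.07 Å in the transition state to 1.97 Å in the product form. C3-C4 goes from 1.37 Å in the reactant form to 1.40 Å at the saddle point and to 1.48 Å in the product form. The angle C4-Co6-H6 measures 90° at the saddle. The remaining ligands complete the account of the metal. In the reactant form Co6-P2 is 2.21 Å, at the saddle point 2.18 Å, in the product form 2.14 Å. At the transition state Co6-C1 stands at 1.79 Å; it is 1.77 Å in the reactant form and 1.83 Å in the product form. Forms with the ligands rearranged were not computed. No other reactive group of the molecule was tested. Which carbon ends on cobalt was set by the drawing and not found by the calculation.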